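`C[N+:5](C)([CH2:7][CH:1]=[CH2:9])[O-:8]`

Look at the groups on N5 in `C[N+:5](C)([CH2:7][CH:1]=[CH2:9])[O-:8]>>C[N:5](C)[O:8][CH2:9][CH:1]=[CH2:7]`: two methyl groups, the negatively charged oxygen O8 and a three-carbon allyl chain joined through C7. As drawn, from left to right, this step is a [2,3]-Meisenheimer rearrangement of an allylic amine oxide. What do the formal charges tell you? N5 is positive and O8 negative, on neighbouring atoms. And the chain? C7 is a methylene carbon, C1 bears one hydrogen, and C9 is a terminal methylene, double-bonded to C1. Which bonds change? C7-N5 breaks and C9-O8 forms, so the chain ends up on oxygen, joined through its other end. C9-C1 drops to a single bond, and C1-C7 rises to a double bond. What is new in the product? O8 bears C9, N5 and O8 are both neutral, and C7 is a terminal methylene. Gas phase, electronic energies, barriers from the reactant at its lowest located minimum; the geometries come from B3LYP-D3(BJ)/def2-SVP. Between M06-2X/def2-TZVP and ωB97M-V/def2-TZVP this step's barrier moves by -1.6 kcal/mol: from 25.0 kcal/mol to 23.4 kcal/mol. Of its class 33 steps are computed alike: for them that move has a median of -1.5 kcal/mol, and eight of ten lie between -1.9 kcal/mol and +0.2 kcal/mol: this step lies inside that span. Here the allowance outweighs the class's median move, -1.5 kcal/mol; for a next step computed alike expect the barrier at ωB97M-V/def2-TZVP within 1.7 kcal/mol of its barrier at M06-2X/def2-TZVP plus the class's median: of the steps counted, eight of ten or more bear that out. This step's own barriers, 25.0 kcal/mol at M06-2X/def2-TZVP and 23.4 kcal/mol at ωB97M-V/def2-TZVP, differ by 1.6 kcal/mol; adding the median gives 23.5 kcal/mol and leaves 0.1 kcal/mol: within the allowance. This step is itself among the 33 steps counted.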